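Two small molecules meet here, `[O:9]=[CH2:2]` and `O=[CH:6]/[CH:4]=N\O`. The first is a carbonyl group whose carbon C2 carries two hydrogens and whose oxygen is O9. In the second, a formyl carbon C6 is joined to C4, and C4 is doubly bonded to a nitrogen that carries a hydroxyl group. C6 has its own carbonyl oxygen and one hydrogen; C4 has one hydrogen.

What has to happen to reach `O=[CH:6][O:9][CH2:2]/[CH:4]=N\O`? C2-C4 forms and C6-O9 forms, while C6-C4 breaks. C2-O9 drops to a single bond. In the product C2 and O9 stand between C4 and C6, with O9 as the ester oxygen of a formate. At the transition state the reacting atoms form a ring of four atoms.

How would this run, judged from the structures alone? The forecaster reasoned that C2 and C6 are both electrophilic carbons and that the only nucleophilic contact open to the pair is O9 reaching for C6. It thought that this addition should come ahead of the rest, and that C4 would then move over from C6 to C2. The forecaster judged four-centre transfers between neutral closed-shell partners to be disfavoured by their orbitals, so it expected the barrier to be very costly. The forecaster mistakenly assumed that C6-C4 is the strongest link in the system (the double bonds are stronger), so it expected C2-C4 to change before C6-C4. It expected a late transition state, reached once the oxygen-carbon addition would be done. The forecaster pictured an addition followed by a migration, and it expected one transition state with two stages along the path.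

Two conventions are needed for what comes next. For every energy, energies are given in electronic energy at B3LYP-D3(BJ)/def2-SVP in the gas phase, unless something else is named, and a barrier is counted from the complex of the two partners. For the bonds, bond orders are Wiberg bond orders in the IAO basis.

Where do the four ring atoms stand at the reactant end of the path? The two contacts that will become bonds and the link between C6 and C4 are the things to look at: at 1% of the stretch of the path in which the bonds change the electronic energy at B3LYP-D3(BJ)/def2-SVP in the gas phase is 17.6 kcal/mol above the complex of the two partners, with C2-C4 at 2.36 Å (bond order 0.07), C6-O9 at 2.26 Å (0.05), C6-C4 at 1.52 Å (0.97).

How high is the top of the path? The calculation finds a barrier in electronic energy above the complex of the two partners at B3LYP-D3(BJ)/def2-SVP in the gas phase that comes to 50.9 kcal/mol. Beside it stands a barrier in electronic energy above the complex of the two partners at ωB97M-V/def2-TZVP//B3LYP-D3(BJ)/def2-SVP in the gas phase that comes to 53.6 kcal/mol. On the height, the blind forecast of 46.0 kcal/mol for the barrier in electronic energy above the complex of the two partners at B3LYP-D3(BJ)/def2-SVP in the gas phase was 4.9 kcal/mol too low.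

Where on the path does that top lie? The transition state lies at 43% of the stretch of the path in which the bonds change. The blind forecast that the transition state would be late does not hold: judged by how far the bond changes have come, the transition state is central.

Do the bonds at C6 change one by one? In the computed path, along the path C6-C4 and C6-O9 change together. As to the two bonds at C4, the blind forecast that C2-C4 would change before C6-C4 along the path stays open: the calculation does not settle it. Concerning the number of stages, the forecast that the path would run in two stages does not hold: along the path the bonds change in one stage.

What is left to see at the product end? The same three distances are worth reading once again, along with the energy: at 99% of the stretch of the path in which the bonds change the electronic energy at B3LYP-D3(BJ)/def2-SVP in the gas phase is 7.7 kcal/mol below the complex of the two partners, with C2-C4 at 1.52 Å (bond order 0.99), C6-O9 at 1.38 Å (0.98), C6-C4 at 2.44 Å (0.03).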